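`CO[Si](OC)(OC)[C@:7]1(C)[CH:8]=[CH:3][CH2:5]1>>CO[Si](OC)(OC)/[C:7](C)=[CH:8]\[CH:3]=[CH2:5]` is the trimethoxysilyl member, and `C[C@@:7]1(c2cccc([N+](=O)[O-])c2)[CH:8]=[CH:3][CH2:5]1>>C/[C:7](c1cccc([N+](=O)[O-])c1)=[CH:8]/[CH:3]=[CH2:5]` is the 3-nitrophenyl member.

As drawn, from left to right, either reaction is an electrocyclic ring opening of a cyclobutene.

Both members share the same four-membered carbon ring, made up of C7, C8, C3 and C5. In each reactant, C8 and C3 are joined by the ring's double bond, C5 is a methylene carbon bonded to C3 and C7, and C7 is a quaternary ring carbon carrying a methyl group. The ring opens as C7-C5 breaks, and no new bond forms between separate atoms. C7-C8 rises to a double bond, C3-C5 rises to a double bond, and C8-C3 drops to a single bond. The one group that is changed sits directly on C7, an atom of the bond that is lost. In the trimethoxysilyl member, that group is a silicon atom bonded to C7 and to three methoxy groups. In the 3-nitrophenyl member, it is a benzene ring bonded to C7 through one ring carbon, and its nitro group, meta to that carbon, stands further off from the reacting atoms. Each product is an open-chain conjugated diene running through C7, C8, C3 and C5. There, C5 is a terminal methylene carbon, and C7 carries the methyl group and the changed group.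

For either member a barrier is the height above the reactant at its lowest located minimum; each structure is optimised at B3LYP-D3(BJ)/def2-SVP, and the harmonic frequencies are computed on it at the same level; two barriers that lie 1.0 kcal/mol or less apart count as too close to call; the barriers are given at B3LYP-D3(BJ)/def2-SVP, in the gas phase, all of them; a free energy here means 298.15 K and an ideal gas at 1 atm for every molecule.

In electronic energy, the trimethoxysilyl member has a barrier of 27.5 kcal/mol and the 3-nitrophenyl member one of 32.7 kcal/mol, a gap of 5.2 kcal/mol with the trimethoxysilyl member as the lower.

The barriers in free energy are 27.3 kcal/mol for the trimethoxysilyl member and 30.2 kcal/mol for the 3-nitrophenyl member: the trimethoxysilyl member has the lower barrier, by 2.9 kcal/mol.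

The change from electronic energy to free energy moves the trimethoxysilyl member's barrier by -0.2 kcal/mol and the 3-nitrophenyl member's by -2.5 kcal/mol; taken as the 3-nitrophenyl member's barrier less the trimethoxysilyl member's, the gap is +5.2 kcal/mol in electronic energy and +2.9 kcal/mol in free energy, a move of 2.3 kcal/mol.

Taking the counted pairs of the class together, 177 pairs of 120 reactions, a single barrier moves by a median of 1.7 kcal/mol, the gap of a pair by a median of 0.4 kcal/mol, signs left aside; eight of ten gaps stay within 0.7 kcal/mol; 110 of the pairs have a gap that is called in electronic energy: in free energy the order is kept in 100 of these, turned round in none and too close to call in 10; the count takes in this pair too.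

Turning to a further pair of the class, the gap in free energy is usually found within 0.7 kcal/mol of the gap in electronic energy; a single barrier is another matter: its median move, 1.7 kcal/mol, is at least twice the gap's, 0.4 kcal/mol; these numbers leave aside how near the harmonic treatment comes to the truth.

For this pair the gap's move is 2.3 kcal/mol: beyond the 0.7 kcal/mol that covers eight cases of ten; the order of the two holds, with the trimethoxysilyl member the lower in electronic energy as in free energy.

How often such an estimate holds was counted on some computed cases of the class; for further cases it may hold less often.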